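Which bonds have to be made and broken to get across `O=C[C:3]#[N+:1][S-:5].O=C(C1CC1)[CH:8]=[CH2:7]>>O=C[C:3]1=[N:1][S:5][C@H:8](C(=O)C2CC2)[CH2:7]1`?

Two bonds have to be made, C3-C7 and S5-C8. Nothing has to break outright: C3-N1 drops to a double bond and C7-C8 drops to a single bond. The step drawn here, read from left to right, is a 1,3-dipolar cycloaddition of a nitrile sulfide to an alkene.

Take the first molecule, `O=C[C:3]#[N+:1][S-:5]`. Its reacting part is a row of three atoms: carbon C3, nitrogen N1 and sulfur S5. C3 is triply bonded to N1, N1 bears a formal positive charge, and S5, at the end of the row, bears a formal negative charge and is bonded to N1 alone. Beyond the row, C3 carries a formyl group, a carbon with one hydrogen and a doubly bonded oxygen.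

The second molecule, `[CH2:7]=[CH:8]C(=O)C1CC1`, is the alkene. C7 is a methylene end with two hydrogens, doubly bonded to C8, and C8 has one hydrogen and the carbonyl carbon of a ketone. On the other side of that carbonyl stands a cyclopropyl group, a three-membered carbon ring.

Now match the ends. The methylene end C7 is joined to C3, the carbon end of the row, and C8, the alkene carbon with the ketone on it, is joined to S5, the sulfur end.

What is new in the product, `O=C[C:3]1=[N:1][S:5][C@H:8](C(=O)C2CC2)[CH2:7]1`, is a five-membered ring closed by those two bonds, with the formal charges gone. C3 bears the formyl group, C8 bears the ketone and one hydrogen, and S5 is bonded to N1 and C8.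

Barriers from the complex of the two partners, in electronic energy, in the gas phase, on geometries optimised at B3LYP-D3(BJ)/def2-SVP. From the separated molecules this step's barrier at M06-2X/def2-TZVP reads 1.2 kcal/mol; they first bind to a complex 8.6 kcal/mol below them, and from that complex the barriers here are counted. 9.8 kcal/mol at M06-2X/def2-TZVP, 9.3 kcal/mol at ωB97M-V/def2-TZVP: this step's barrier moves by -0.5 kcal/mol between the two. Among the 667 steps of its class computed alike the median move is -0.9 kcal/mol; between -1.5 kcal/mol and -0.3 kcal/mol lie eight of ten: this step lies inside that span. In eight of ten or more of these steps the class's median, added to the barrier at M06-2X/def2-TZVP, gave the barrier at ωB97M-V/def2-TZVP to within 0.6 kcal/mol: on a next step of the class computed alike allow for that much. For this step too the sum came within the allowance: 8.9 kcal/mol, 0.4 kcal/mol from its barrier at ωB97M-V/def2-TZVP; with nothing added the two barriers lie 0.5 kcal/mol apart; this step is itself among the 667 steps counted.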